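Two bonds have to be made in `C/[CH:3]=[CH:1]/[CH:6]=[CH:4]/Cl.Fc1cc(F)cc([CH:8]=[O:5])c1>>C[C@H:3]1[CH:1]=[CH:6][C@@H:4](Cl)[C@@H:8](c2cc(F)cc(F)c2)[O:5]1`: C4-C8 and C3-O5. C8-O5 drops to a single bond, C1-C3 drops to a single bond, C4-C6 drops to a single bond, and C6-C1 rises to a double bond. The methyl group stays on C3, the chlorine stays on C4, and the difluorophenyl ring stays on C8. The atoms C3, C1, C6, C4, C8 and O5 close a six-membered ring in the product, with O5 as its one heteroatom.

The step drawn here, read from left to right, is a hetero-Diels-Alder reaction of a diene with a heterodienophile.

Two questions are open: how high is the barrier, and how far does that number differ from level to level? Before either can be answered, where do the structures come from? The saddle point and the minima on both sides were optimised at B3LYP-D3(BJ)/def2-SVP, the geometry's own level. At the saddle point the reacting atoms form a ring of six atoms, and the arrangement is endo. Every other level in this account is a single point on those structures.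

What energies belong to the level that supplied the structures? Unless the sentence names something else, read every energy as electronic energy at B3LYP-D3(BJ)/def2-SVP in the gas phase and every barrier as measured from the separated molecules. The calculation gives a barrier of 15.4 kcal/mol at B3LYP-D3(BJ)/def2-SVP in the gas phase, in electronic energy, above the separated molecules for this step. For the step as a whole there is a reaction energy of -23.4 kcal/mol at B3LYP-D3(BJ)/def2-SVP in the gas phase, in electronic energy, between the separate, relaxed molecules of the two sides.

What does M06-2X/def2-TZVP give for the saddle point and the minima? Its single points yield a barrier of 20.9 kcal/mol at M06-2X/def2-TZVP//B3LYP-D3(BJ)/def2-SVP in the gas phase, in electronic energy, above the separated molecules. Between the two ends of the step they yield a reaction energy of -25.2 kcal/mol at M06-2X/def2-TZVP//B3LYP-D3(BJ)/def2-SVP in the gas phase, in electronic energy, between the separate, relaxed molecules of the two sides. In electronic energy in the gas phase, the change from B3LYP-D3(BJ)/def2-SVP to M06-2X/def2-TZVP//B3LYP-D3(BJ)/def2-SVP raises the barrier, counted from the separated molecules, by 5.5 kcal/mol.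

Two levels remain, with one functional and two basis sets between them. What comes from ωB97X-D/6-311+G(d,p)? Here the saddle point stands at a barrier of 20.8 kcal/mol at ωB97X-D/6-311+G(d,p)//B3LYP-D3(BJ)/def2-SVP in the gas phase, in electronic energy, above the separated molecules. The two ends of the step come out with a reaction energy of -25.1 kcal/mol at ωB97X-D/6-311+G(d,p)//B3LYP-D3(BJ)/def2-SVP in the gas phase, in electronic energy, between the separate, relaxed molecules of the two sides. In electronic energy in the gas phase, the change from B3LYP-D3(BJ)/def2-SVP to ωB97X-D/6-311+G(d,p)//B3LYP-D3(BJ)/def2-SVP raises the barrier, counted from the separated molecules, by 5.4 kcal/mol.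

And with the other basis set, at ωB97X-D/def2-TZVP? The single points on the saddle point and the reactants yield a barrier of 23.3 kcal/mol at ωB97X-D/def2-TZVP//B3LYP-D3(BJ)/def2-SVP in the gas phase, in electronic energy, above the separated molecules. The two ends of the step come out with a reaction energy of -22.6 kcal/mol at ωB97X-D/def2-TZVP//B3LYP-D3(BJ)/def2-SVP in the gas phase, in electronic energy, between the separate, relaxed molecules of the two sides. In electronic energy in the gas phase, the change from B3LYP-D3(BJ)/def2-SVP to ωB97X-D/def2-TZVP//B3LYP-D3(BJ)/def2-SVP raises the barrier, counted from the separated molecules, by 7.9 kcal/mol.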